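Notes on the nitrile sulfide plus alkyne pair, for later use. Start with what the drawing gives. The dipole is `CCC[C:2]#[N+:9][S-:8]`: a propyl chain sits on C2, C2 is joined to N9, and N9 is joined to S8, a row of three heavy atoms. The formal plus charge stands on N9 and the formal minus charge on S8. The other molecule is `c1cncc([C:4]#[CH:3])c1`: C4 carries a pyridyl ring, with one ring carbon between the attachment point and the ring nitrogen, and C3 carries one hydrogen. The two alkyne carbons are therefore different, and the two ends of the dipole are different too, carbon at C2 and sulfur at S8.

Each end of the dipole has to find one alkyne carbon, and there are two ways to pair them. Either way the product is a five-membered ring with sulfur and nitrogen bonded to each other.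

One branch is the substituted carbon at sulfur path: `CCC[C:2]#[N+:9][S-:8].c1cncc([C:4]#[CH:3])c1>>CCC[c:2]1[n:9][s:8][c:4](-c2cccnc2)[cH:3]1`. Here C2-C3 forms and S8-C4 forms. The pyridyl ring ends up on the ring carbon bonded to sulfur, and C3 with its hydrogen sits between the two substituted ring carbons, giving `CCCc1cc(-c2cccnc2)sn1`. The other branch is the substituted carbon at carbon path: `CCC[C:2]#[N+:9][S-:8].c1cncc([C:4]#[CH:3])c1>>CCC[c:2]1[n:9][s:8][cH:3][c:4]1-c1cccnc1`. Here C2-C4 forms and S8-C3 forms. Now the propyl chain on C2 and the pyridyl ring on C4 stand on neighbouring ring carbons, and C3 with its hydrogen is bonded to sulfur, giving `CCCc1nscc1-c1cccnc1`. The two products are isomers with the same ring, differing in where the pyridyl ring stands relative to sulfur.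

What should decide between the branches, from the structures alone? The forecaster reasoned that the pyridyl ring would polarise the alkyne's empty frontier orbital toward C3. The forecaster reasoned that this should steer S8 to C3 and C2 to C4. The forecaster judged that this bias would be weak for an aryl group. A propyl chain and a pyridyl ring brought onto adjacent positions at the forming bond would oppose it. The forecaster reasoned that on the path sending C4 to sulfur the developing positive charge would be best spread into the aryl ring. C2 should also meet the small unsubstituted C3 on that path. The forecaster expected that the substituted carbon at sulfur path would have the lower barrier, and it guessed a size for the gap.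

Now the barriers. Unless something else is named, an energy here is an electronic energy at ωB97M-V/def2-TZVP on geometries from B3LYP-D3(BJ)/def2-SVP in the gas phase, and a barrier is counted from the separated molecules. The blind forecast that the substituted carbon at sulfur path would have the lower barrier does not hold: the barrier in electronic energy above the separated molecules at ωB97M-V/def2-TZVP//B3LYP-D3(BJ)/def2-SVP in the gas phase on the substituted carbon at carbon path, 10.0 kcal/mol, is lower than that on the substituted carbon at sulfur path, 11.5 kcal/mol. As for the size of the gap, the blind forecast of 1.5 kcal/mol for the gap by which the substituted carbon at sulfur path would lie below the other, both barriers taken in electronic energy above the separated molecules at ωB97M-V/def2-TZVP//B3LYP-D3(BJ)/def2-SVP in the gas phase, came out 3.0 kcal/mol too large.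

The substituted carbon at carbon path is favoured over the substituted carbon at sulfur path, of the paths computed. In numbers, the barrier in electronic energy above the separated molecules at ωB97M-V/def2-TZVP//B3LYP-D3(BJ)/def2-SVP in the gas phase of the substituted carbon at sulfur path lies 1.5 kcal/mol above that of the substituted carbon at carbon path.

Next, what the two saddle points look like. Bond orders are Wiberg bond orders in the IAO basis, at B3LYP-D3(BJ)/def2-SVP. Where do they sit on the way from the separated molecules to the ring? The transition state is early in both paths. Each path has two forming bonds to look at, and the four distances are best kept in pairs. One saddle point has C2-C4 at 2.40 Å and S8-C3 at 2.55 Å at the transition state of the substituted carbon at carbon path. The other has C2-C3 at 2.23 Å and S8-C4 at 2.92 Å at the transition state of the substituted carbon at sulfur path. C4 bonds to C2 at one saddle point and to S8 at the other, and C3 takes the remaining end of the dipole each time. How far along are they in bond order? The two paths are about the same in the mean share of their change in bond order that the two forming bonds have made and the synchronicity, all at the transition state.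

Past the saddle points both paths close the ring. The reaction energy in electronic energy between the separate, relaxed molecules of the two sides at ωB97M-V/def2-TZVP//B3LYP-D3(BJ)/def2-SVP in the gas phase on the substituted carbon at carbon path, -84.4 kcal/mol, and that on the substituted carbon at sulfur path, -84.7 kcal/mol, are about the same. One more pair of barriers belongs in these notes. The barrier in electronic energy above the separated molecules at B3LYP-D3(BJ)/def2-SVP in the gas phase on the substituted carbon at carbon path, 5.5 kcal/mol, and that on the substituted carbon at sulfur path, 5.8 kcal/mol, are about the same.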